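`c1ccc([C:2]#[N+:9][S-:3])cc1.c1coc([C:8]#[CH:7])n1>>c1ccc(-[c:2]2[n:9][s:3][cH:7][c:8]2-c2ncco2)cc1`

`c1ccc([C:2]#[N+:9][S-:3])cc1.C1CC1[C:8]#[CH:7]>>c1ccc(-[c:2]2[n:9][s:3][cH:7][c:8]2C2CC2)cc1`

Each of the two reactions drawn here, read from left to right, is a 1,3-dipolar cycloaddition of a nitrile sulfide to an alkyne.

Both reactions start from the same nitrile sulfide, and I read it as a short chain: a phenyl ring on C2, a triple bond from C2 to N9, then S3 at the far end. The positive charge is drawn on N9 and the negative charge on S3. The other partner in both reactions is a terminal alkyne, with C8 and C7 joined by a triple bond and a hydrogen on C7.

The bond work is the same in both as well. Two bonds form: C2-C8 joins the phenyl-bearing end of the nitrile sulfide to the substituted alkyne carbon, and S3-C7 joins the sulfur end to the alkyne carbon with the hydrogen. No bond breaks as drawn. C2-N9 and C8-C7 are drawn as triple bonds in the starting materials and end up as bonds of the new ring.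

The one group that is changed sits directly on C8, an atom that gains a bond. In the oxazol-2-yl member it is a five-membered ring with one oxygen and one nitrogen, attached through the carbon between those two atoms. In the cyclopropyl member it is a three-membered carbon ring, attached through one of its carbons.

Each product is an isothiazole, a five-membered ring of three carbons, one nitrogen and one sulfur. Going round that ring, the atoms run C2, N9, S3, C7, C8. The phenyl ring stays on C2, the hydrogen on C7 and the changed group on C8.

No structure is optimised anew for the other kind of energy: geometries and harmonic frequencies are those of B3LYP-D3(BJ)/def2-SVP; which barrier is the lower is said only for gaps over 1.0 kcal/mol; the zero of both barriers is the separated molecules; the numbers compared are barriers at B3LYP-D3(BJ)/def2-SVP in the gas phase; a free energy here means 298.15 K and an ideal gas at 1 atm for every molecule; at the saddle point the two molecules move as one: of two molecules' translation and rotation only one molecule's is left, and the free energy counts that loss where the electronic energy does not.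

The barriers in electronic energy are 4.5 kcal/mol for the oxazol-2-yl member and 8.8 kcal/mol for the cyclopropyl member; the oxazol-2-yl member's is the lower by 4.3 kcal/mol.

In free energy, the oxazol-2-yl member has a barrier of 17.1 kcal/mol and the cyclopropyl member one of 21.1 kcal/mol; between the two lies a gap of 4.0 kcal/mol, the oxazol-2-yl member being the lower.

Between electronic energy and free energy the two barriers move by +12.6 kcal/mol (the oxazol-2-yl member) and +12.3 kcal/mol (the cyclopropyl member); the gap, the cyclopropyl member's barrier less the oxazol-2-yl member's, goes from +4.3 kcal/mol to +4.0 kcal/mol: a move of 0.3 kcal/mol.

Taking the counted pairs of the class together, 343 pairs of 273 reactions, the sizes of the moves have these medians: 11.8 kcal/mol for a barrier, 0.4 kcal/mol for a gap; for eight of ten gaps the move is 1.0 kcal/mol or less; among the 116 pairs with a called gap in electronic energy the order is the same in free energy for 84, the other way round for none and too close to call for 32; this pair is among those counted.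

For a further pair of this class, the gap in free energy is usually found within 1.0 kcal/mol of the gap in electronic energy; against a gap's 0.4 kcal/mol, a barrier's own median move is 11.8 kcal/mol: twice as much or more; these numbers leave aside how near the harmonic treatment comes to the truth.

This pair's gap moves by 0.3 kcal/mol, within the allowance of 1.0 kcal/mol; the oxazol-2-yl member has the lower barrier in electronic energy and in free energy alike: the order holds.

How often such an estimate holds was counted on some computed cases of the class; for further cases it may hold less often.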